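`O=C1CC[N+:5](=[CH2:3])[N-:9]1.C[C:4]#[C:6]Br`

Notes to self, so I can rebuild this step later. Start with what sits where. The first molecule is a five-membered ring. In it, N5 carries the positive charge and holds a methylene end, C3, by a double bond. N9 carries the negative charge, is bonded directly to N5, and has the ring's carbonyl carbon as its other neighbour. The remaining two ring atoms are methylene groups. The alkyne has a methyl group on C4 and a bromine on C6. The step as drawn: `O=C1CC[N+:5](=[CH2:3])[N-:9]1.C[C:4]#[C:6]Br>>C[C:4]1=[C:6](Br)[CH2:3][N:5]2CCC(=O)[N:9]21`.

The step drawn here, read from left to right, is a 1,3-dipolar cycloaddition of an azomethine imine to an alkyne.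

Two bonds form, C3-C6 and N9-C4, so the bromine-bearing carbon ends up on the methylene end and the methyl-bearing carbon on N9. In the product a new ring runs through C3, N5, N9, C4 and C6. C3-N5 drops to a single bond. C6-C4, a triple bond in the alkyne, is a double bond in the product.

The saddle point and the minima on both sides were optimised at B3LYP-D3(BJ)/def2-SVP in gas phase. Every other level here is a single point on those structures. Two things are open. How high is the barrier at each level, and how far does it shift from the geometry's own level? And what reaction energy does each level assign to the step?

Unless the sentence names something else, read every energy as electronic energy at B3LYP-D3(BJ)/def2-SVP in the gas phase and every barrier as measured from the separated molecules.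

Shifts first. The basis set stays for the opening comparison: from B3LYP-D3(BJ)/def2-SVP to B3LYP/def2-SVP//B3LYP-D3(BJ)/def2-SVP the barrier, counted from the separated molecules, rises by 8.5 kcal/mol; both barriers are in electronic energy in the gas phase. Now the basis set changes: from B3LYP-D3(BJ)/def2-SVP to B3LYP-D3(BJ)/6-31G(d)//B3LYP-D3(BJ)/def2-SVP the barrier, counted from the separated molecules, falls by 1.3 kcal/mol; both barriers are in electronic energy in the gas phase. Keep that basis set and change the functional: from B3LYP-D3(BJ)/def2-SVP to M06-2X/6-31G(d)//B3LYP-D3(BJ)/def2-SVP the barrier, counted from the separated molecules, rises by 2.0 kcal/mol; both barriers are in electronic energy in the gas phase. Keep that functional and change the basis set: from B3LYP-D3(BJ)/def2-SVP to M06-2X/def2-TZVP//B3LYP-D3(BJ)/def2-SVP the barrier, counted from the separated molecules, rises by 6.3 kcal/mol; both barriers are in electronic energy in the gas phase. Keep that basis set and change the functional once again: from B3LYP-D3(BJ)/def2-SVP to ωB97X-D/def2-TZVP//B3LYP-D3(BJ)/def2-SVP the barrier, counted from the separated molecules, rises by 7.0 kcal/mol; both barriers are in electronic energy in the gas phase.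

Now the barriers themselves, in that order of levels, with the geometry's own level at the front: one set of structures, the saddle point and the minima on both sides as optimised at B3LYP-D3(BJ)/def2-SVP, gives a barrier in electronic energy above the separated molecules in the gas phase of 3.8 kcal/mol at B3LYP-D3(BJ)/def2-SVP, 12.3 kcal/mol at B3LYP/def2-SVP, 2.5 kcal/mol at B3LYP-D3(BJ)/6-31G(d), 5.8 kcal/mol at M06-2X/6-31G(d), 10.1 kcal/mol at M06-2X/def2-TZVP and 10.8 kcal/mol at ωB97X-D/def2-TZVP.

Now the reaction energies, in the same order. At the geometry's own level the step has a -66.1 kcal/mol reaction energy at B3LYP-D3(BJ)/def2-SVP in the gas phase, in electronic energy, between the separate, relaxed molecules of the two sides. Beside it stands a -57.8 kcal/mol reaction energy at B3LYP/def2-SVP//B3LYP-D3(BJ)/def2-SVP in the gas phase, in electronic energy, between the separate, relaxed molecules of the two sides. Then comes a -66.1 kcal/mol reaction energy at B3LYP-D3(BJ)/6-31G(d)//B3LYP-D3(BJ)/def2-SVP in the gas phase, in electronic energy, between the separate, relaxed molecules of the two sides. With the functional changed, the step has a -68.2 kcal/mol reaction energy at M06-2X/6-31G(d)//B3LYP-D3(BJ)/def2-SVP in the gas phase, in electronic energy, between the separate, relaxed molecules of the two sides. The change of basis set brings a -60.4 kcal/mol reaction energy at M06-2X/def2-TZVP//B3LYP-D3(BJ)/def2-SVP in the gas phase, in electronic energy, between the separate, relaxed molecules of the two sides. Last in the row stands a -63.3 kcal/mol reaction energy at ωB97X-D/def2-TZVP//B3LYP-D3(BJ)/def2-SVP in the gas phase, in electronic energy, between the separate, relaxed molecules of the two sides.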